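`C[C:3]([CH3:7])=[CH:9]/[CH:1]=[N:8]/c1ccc(C(F)(F)F)cc1>>C[C:3](=[CH2:7])/[CH:9]=[CH:1]\[NH:8]c1ccc(C(F)(F)F)cc1`

`C[C:3]([CH3:7])=[CH:9]/[CH:1]=[N:8]/C1CC1>>C[C:3](=[CH2:7])/[CH:9]=[CH:1]\[NH:8]C1CC1`

As drawn, from left to right, either reaction is a [1,5] sigmatropic shift of hydrogen from a methyl group, cis to the imine carbon and facing the lone pair of nitrogen, to the nitrogen of a 1-azadiene, giving a dienamine.

What stays the same in the 4-(trifluoromethyl)phenyl member and the cyclopropyl member is the reacting chain. In each reactant, N8 is doubly bonded to C1, C1 is singly bonded to C9, and C9 is doubly bonded to C3. C3 carries two methyl groups, and the one with C7 as its carbon holds the migrating hydrogen H7. In both reactions the H7-N8 bond forms and the H7-C7 bond breaks. In the same step C7-C3 rises to a double bond, C9-C1 rises to a double bond, C3-C9 drops to a single bond and C1-N8 drops to a single bond. The one group that differs is the substituent on N8, bonded directly to the atom that receives H7. In the 4-(trifluoromethyl)phenyl member it is a benzene ring bearing a trifluoromethyl group para to its point of attachment. In the cyclopropyl member it is a cyclopropyl ring. A cyclopropyl ring has three carbon atoms, a benzene ring six. Each product is a dienamine: N8 is an amine nitrogen bonded to the former H7, C1 and the varied group, while C3 bears the methylene carbon C7 and the remaining methyl group.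

The numbers compared are electronic energies at B3LYP-D3(BJ)/def2-SVP; each structure is the one optimised in the gas phase, with the solvent model added by a single-point calculation; a barrier means, for both members, the height above the reactant at its lowest located minimum; no lower barrier is named where the two lie within 1.0 kcal/mol. In the gas phase the barrier is 25.0 kcal/mol for the 4-(trifluoromethyl)phenyl member and 28.6 kcal/mol for the cyclopropyl member: the 4-(trifluoromethyl)phenyl member has the lower barrier, by 3.6 kcal/mol. For the 4-(trifluoromethyl)phenyl member the barrier in a conductor-like polarizable continuum model of acetonitrile is 25.3 kcal/mol, for the cyclopropyl member it is 30.0 kcal/mol: the 4-(trifluoromethyl)phenyl member has the lower barrier, by 4.7 kcal/mol. Between the gas phase and the conductor-like model of acetonitrile the two barriers move by +0.3 kcal/mol (the 4-(trifluoromethyl)phenyl member) and +1.4 kcal/mol (the cyclopropyl member); the cyclopropyl member's barrier less the 4-(trifluoromethyl)phenyl member's makes a gap of +3.6 kcal/mol before the change and of +4.7 kcal/mol after, a move of 1.1 kcal/mol. Among 163 counted pairs that 135 reactions of the class form, a barrier's move has a median size of 0.5 kcal/mol, a gap's move one of 0.4 kcal/mol, and eight of ten gaps move by no more than 1.0 kcal/mol; taken over the 91 pairs whose gap is called in the gas phase: the same order in the conductor-like model of acetonitrile in 85, the other order in none, too close to call in 6; this pair is among those counted. Turning to a further pair of the class, the gap in the gas phase stands for the gap in the conductor-like model of acetonitrile, give or take 1.0 kcal/mol in eight cases of ten; a single barrier moves further, though by less than twice as much: 0.5 kcal/mol in the median against 0.4 kcal/mol; the 1.0 kcal/mol comes from the spread of the gaps' moves and says nothing of the error of the continuum model. With 1.1 kcal/mol, the move of this pair's gap lies beyond the allowance of 1.0 kcal/mol; and the order stands: the lower barrier is the 4-(trifluoromethyl)phenyl member's in the gas phase and in the conductor-like model of acetonitrile.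

How often such an estimate holds was counted on some computed cases of the class; for further cases it may hold less often.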